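Student: How high is the barrier for moving the amino group of `Nc1ccco1` to the neighbouring ring carbon, and what does the transition state look like?

Tutor: Let us begin where a forecaster began who saw only the drawn structures. The forecaster pictured the step as a shift of the amino group from one ring carbon to the next. It reasoned that the nitrogen would have to bridge both carbons at the top of the path.

The drawing is enough to follow that thought. In `c1c[cH:6][c:1]([NH2:7])[o:9]1` the nitrogen N7 is bonded to C1, the carbon next to the ring oxygen O9. In `C1=C[C@@H:6]([NH2:7])[C-:1]=[O+:9]1` the nitrogen is bonded to C6 instead. N7-C6 forms and N7-C1 breaks. The three atoms N7, C1 and C6 make a ring of three at the transition state. In the product C1 is drawn with a negative formal charge and O9 with a positive one, while C6 has four single bonds.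

On the energy, the forecaster reasoned that the reactant would hold a stabilised ring whose amino group is conjugated with it. It thought that the product would have given all of this up, and that C1 would be left as a divalent carbon helped only by the lone pair of the oxygen beside it. The forecaster argued that the bridge itself would cost energy through poor overlap, so it expected a barrier beyond that of ordinary rearrangements. From the expected cost of the product the forecaster inferred that the transition state should look like the product. It expected the new bond to C6 to be close to its final length, and it expected the old bond to C1 to be stretched a good way though still holding.

Now to what the calculation finds, geometry first. The reactant shows an N7-C1 distance of 1.38 Å at the reactant end of the path, and the far end of the reaction shows an N7-C6 distance of 1.44 Å at the product end of the path. Between these two ends, the calculation gives lengths of 1.75 Å for N7-C6 and 1.53 Å for N7-C1 at the transition state. The saddle point has a single imaginary frequency of 648i cm-1, and in that motion N7-C6 makes up 94% of the stretching of the two forming and breaking bonds in the imaginary mode.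

To ask how far each bond has changed we need a measure: charges are IAO charges and bond orders are Wiberg bond orders in the IAO basis, at B3LYP-D3(BJ)/def2-SVP. By that measure the calculation gives an N7-C6 bond order of 0.57 at the transition state and an N7-C1 bond order of 0.88. As a share of the whole change, N7-C6 has covered 51% of the way to its product bond order, whereas N7-C1 has covered 23% of the way to its product bond order. On the sequence, along the path N7-C1 lags behind N7-C6. As for the shape of the route, the path runs in two stages through a single transition state, with no minimum between them. The charges tell where the electrons go. For C1 the calculation gives a charge of 0.29 e on C1 at the reactant end of the path and then a charge of -0.15 e on C1 at the transition state.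

Only now does the energy come in, and its convention has to be fixed: the level is ωB97M-V/def2-TZVP//B3LYP-D3(BJ)/def2-SVP in the gas phase and the energies are given in electronic energy, unless something else is named; a barrier is counted from the minimum at the reactant end of the path. The calculation gives a barrier of 83.7 kcal/mol in electronic energy above the minimum at the reactant end of the path at ωB97M-V/def2-TZVP//B3LYP-D3(BJ)/def2-SVP in the gas phase. For the whole step it gives a reaction energy of 66.0 kcal/mol in electronic energy between the minima at the two ends of the path at ωB97M-V/def2-TZVP//B3LYP-D3(BJ)/def2-SVP in the gas phase.

That leaves the forecaster's four guesses, one at a time. On the height of the climb, the blind forecast of 72.0 kcal/mol for the barrier in electronic energy above the minimum at the reactant end of the path at ωB97M-V/def2-TZVP//B3LYP-D3(BJ)/def2-SVP in the gas phase came out 11.7 kcal/mol too low. On the forming bond, the blind forecast of 1.60 Å for N7-C6 at the transition state came out 0.15 Å too short, which counts as a hit. On the breaking bond, the forecast of 1.95 Å for N7-C1 came out 0.42 Å too long. On the place of the saddle point along the path, the blind forecast that the transition state would be late does not hold: the transition state is early.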